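The bonds to make and break stand in the drawing, `CS[C:4](=[S:8])[O:6][c:9]1ccc(OC(C)=O)cc1>>CS[C:4]([S:8][c:9]1ccc(OC(C)=O)cc1)=[O:6]`: C9-S8 forms, C9-O6 breaks. The step drawn here, read from left to right, is a 1,3 shift of an aryl group from oxygen to sulfur in O-aryl thiono compounds. I read the atoms next. C9 is a ring carbon, and the ring carries an acetoxy group opposite C9. O6 and S8 both sit on C4, and C4 also carries a methylthio group. So the aryl group only has to pass between two atoms on one carbon. O6-C4 rises to a double bond and C4-S8 drops to a single bond in the same step.

Three things are open for me. How stretched are the two bonds at the saddle point? Which has come further? How high is the climb?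

I take the geometry now. The optimised saddle point has lengths of 2.32 Å for C9-S8 and 1.87 Å for C9-O6 at the transition state. I want bond orders next. Charges are IAO charges and bond orders are Wiberg bond orders in the IAO basis, at B3LYP-D3(BJ)/def2-SVP. The bond to sulfur stands at a bond order of 0.52 for C9-S8 at the transition state, and the bond to oxygen stands at a bond order of 0.42 for C9-O6. I turn these into progress. C9-S8 has made 51% of its change in bond order, and C9-O6 has made 56% of its change in bond order. That settles my second question: C9-O6 and C9-S8 are about equally far along at the transition state. Where between reactant and product does this point lie? In the calculation, the saddle point is central. Is there any pause on the way? I find the answer in the path: along the path the bonds change in one stage.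

What happens to the charge on the two atoms of the shift? O6 carries a charge of -0.29 e on O6 at the reactant end of the path and then a charge of -0.37 e on O6 at the transition state. S8 carries a charge of -0.15 e on S8 at the reactant end of the path and then a charge of -0.05 e on S8 at the transition state.

Now I need the height. Unless the sentence names something else, read every energy as free energy (harmonic, 1 M) at ωB97M-V/def2-TZVP on geometries from B3LYP-D3(BJ)/def2-SVP in the gas phase and every barrier as measured from the reactant at its lowest located minimum. The climb comes out as a barrier of 42.1 kcal/mol at ωB97M-V/def2-TZVP//B3LYP-D3(BJ)/def2-SVP in the gas phase, in free energy (harmonic, 1 M), above the reactant at its lowest located minimum. Where does the step end? The calculation closes it with a reaction energy of -15.8 kcal/mol at ωB97M-V/def2-TZVP//B3LYP-D3(BJ)/def2-SVP in the gas phase, in free energy (harmonic, 1 M), between the reactant and the product, each at its lowest located minimum.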